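`[H]/N=C/[C:8](N)=[C:3](/[OH:6])[C:1](N)=O`

The drawing of the step places an amino group and the carbon of an imine on C8, a hydroxyl group on C3, with O6 as its oxygen, and an amino group and a carbonyl oxygen on C1: `[H]/N=C/[C:8](N)=[C:3](/[OH:6])[C:1](N)=O>>[H]/N=C/[C:8](N)([C:1](N)=O)/[C-:3]=[O+:6]/[H]`. In this step, as in every member of its class, a carbon-carbon bond forms, a carbon-carbon bond breaks, a carbon-oxygen single bond becomes a double bond and a carbon-carbon double bond becomes a single bond; the members are steps that start from one molecule, all from a public data set and recomputed here. Membership goes by the changing bonds and by which of them share an atom, not by what else the molecule bears; the largest member has 10 non-hydrogen atoms.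

The reactant is an open-chain molecule whose only carbon-carbon double bond joins C8 to C3; this makes it an enol at C3 and an enamine at C8, and C1, the carbon of a primary amide, is attached to C3. The four reacting atoms are C1, C3, C8 and O6, a chain in which C3 is the atom bonded to each of the other three. C3-C1 breaks and C1-C8 forms in the same step, which passes the amide group from C3 to the neighbouring C8. C3-C8 drops to a single bond and C3-O6 rises to a double bond. At the saddle point C1, C3 and C8 form a ring of three atoms, and O6 lies outside it. New in the product is a C8 bonded to C1 as well as to C3, the amino nitrogen and the imine carbon; C3 now bears only C8 and O6 and is drawn with a formal negative charge, and O6 bears its hydrogen and a formal positive charge.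

The two barriers are taken from the minimum at the reactant end of the path; one level serves throughout, B3LYP-D3(BJ)/def2-SVP, for geometries and harmonic frequencies too; free energies are for an ideal gas at 1 atm, 298.15 K; in this class one molecule passes through the saddle point. The Gibbs free energy of activation is the electronic barrier plus the changes in zero-point energy and thermal enthalpy, plus the entropy term, which is minus the temperature times the change in entropy. This step's barrier is 67.0 kcal/mol in electronic energy and 66.8 kcal/mol in free energy: a correction of -0.2 kcal/mol. -1.3 kcal/mol is the median correction over 65 of the class's steps, and -2.2 kcal/mol to -0.6 kcal/mol holds four in five of them; the step told here lies over that range. To estimate a further step of this class, take 1.3 kcal/mol off its electronic barrier and expect to be within 0.9 kcal/mol, as for at least four in five counted steps. Here: 65.7 kcal/mol with the median correction, 66.8 kcal/mol by the calculation: 1.1 kcal/mol apart, outside the margin.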